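In `c1ccc([C@@H:7]([C:4]#[CH:8])[O:3][CH:5]=[CH2:9])nc1>>c1ccc([CH:7]=[C:4]=[CH:8][CH2:9][CH:5]=[O:3])nc1`, C9-C8 has to be made and O3-C7 has to be broken. As drawn, from left to right, this step is a propargyl Claisen-type [3,3]-sigmatropic rearrangement to an allene.

The starting molecule is a vinyl ether. C7 is its one stereocentre, a carbon with one hydrogen and three other partners: O3, the alkyne carbon C4, and a pyridine ring, joined through the ring carbon next to the ring nitrogen. The alkyne is a terminal one, with C8 as its end carbon bearing one hydrogen. On the other side of O3 stands the vinyl group: C5 bears one hydrogen and C9 is a methylene end. Along the chain, C9 and C8 are the two ends of a six-atom stretch that runs C9, C5, O3, C7, C4, C8, and O3-C7 is the middle bond of that stretch. At the saddle point these six reacting atoms form a ring.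

Four other bonds change order. C5-O3 rises to a double bond, so O3 is now the oxygen of an aldehyde at C5. C9-C5 drops to a single bond. C7-C4 rises to a double bond and C4-C8 drops from triple to double, so C4 is now the central carbon of the allene, with C7 and C8 at its two ends. C9 is now a methylene link between C8 and the aldehyde carbon C5. The reactant is drawn with a defined configuration at C7, the product with none.

Both barriers are electronic energies in the gas phase, counted from the reactant at its lowest located minimum, on geometries from B3LYP-D3(BJ)/def2-SVP. From M06-2X/def2-TZVP to ωB97M-V/def2-TZVP this step's barrier goes from 32.6 kcal/mol to 31.6 kcal/mol: by -1.0 kcal/mol. Among the 112 steps of its class computed alike the median move is -1.2 kcal/mol; between -1.8 kcal/mol and -0.9 kcal/mol lie eight of ten: this step lies inside that span. For a next step of this class computed alike: add the class's median to the barrier at M06-2X/def2-TZVP and allow for 0.6 kcal/mol: so near the sum came to the barrier at ωB97M-V/def2-TZVP in eight of ten or more of these steps. This step's own sum, 31.4 kcal/mol, misses its barrier at ωB97M-V/def2-TZVP by 0.2 kcal/mol: within the allowance.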